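`C1CC[S:4]CC1.C[CH:7](C)[Br:5]`

Let us start with what the drawing gives us. S4 sits in a saturated six-membered ring, with a methylene group on each side of it. C7 bears two methyl groups, one hydrogen and Br5. We write the whole step on the board: `C1CC[S:4]CC1.C[CH:7](C)[Br:5]>>C[CH:7](C)[S+:4]1CCCCC1.[Br-:5]`. Both partners on the left are neutral. On the right, S4 carries a formal positive charge and three bonds to carbon, two in the ring and one to C7, while Br5 stands alone as bromide. One bond forms, S4-C7, and one breaks, C7-Br5. The step drawn here, read from left to right, is a bimolecular alkylation of a sulfide by an alkyl halide to a sulfonium salt.

From the structures alone one would expect S4 to attack C7 from the side opposite Br5. The forecaster expected a single stage, with the bond making and the bond breaking coupled through one inversion motion. The forecaster judged bromide a good leaving group, so C7-Br5 should change ahead of S4-C7. The forecaster concluded that the transition state should be central, since both bonds should be coupled in that motion. The forecaster reasoned that the two methyl groups on C7 would raise the barrier above that of a primary halide.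

Now we take up the path itself, from the reactant end. Energies are given in electronic energy at B3LYP-D3(BJ)/ma-def2-SVP (with p functions on hydrogen) in a conductor-like polarizable continuum model of acetonitrile, unless something else is named, and a barrier is counted from the complex of the two partners; the geometries were optimised in that medium too. Bond orders are Wiberg bond orders in the IAO basis and charges are IAO charges.

In the calculation we look at S4-C7 and C7-Br5, and at 25% of the stretch of the path in which the bonds change the electronic energy at B3LYP-D3(BJ)/ma-def2-SVP (with p functions on hydrogen) in a conductor-like polarizable continuum model of acetonitrile is 12.4 kcal/mol above the complex of the two partners, with S4-C7 at 2.93 Å (bond order 0.09), C7-Br5 at 2.45 Å (0.63).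

Where does the transition state lie? The transition state comes at 46% of the stretch of the path in which the bonds change. On its position, the blind forecast that the transition state would be central holds: the two forming and breaking bonds have made 45% of their change in bond order at the transition state, on average: by that measure (under 40% early, over 60% late) it is central; where it lies on the way, in per cent of the stretch, is another measure.

Do S4-C7 and C7-Br5 change together, or one after the other? C7-Br5 is half changed at 39% of the stretch of the path in which the bonds change, and S4-C7 is half changed at 61% of that stretch. Turning to the sequence of the two bonds, the blind forecast that C7-Br5 would change before S4-C7 along the path has the numbers leaning in its favour: they put C7-Br5 ahead, though not by enough on every measure for a firm call. The forecast that the path would run in one stage holds: the path runs in one stage.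

How high is the climb? In the calculation it is a 21.4 kcal/mol barrier in electronic energy above the complex of the two partners at ωB97M-V/def2-TZVP//B3LYP-D3(BJ)/ma-def2-SVP (with p functions on hydrogen) in a conductor-like polarizable continuum model of acetonitrile. Beside it stands a 15.3 kcal/mol barrier in electronic energy above the complex of the two partners at B3LYP-D3(BJ)/ma-def2-SVP (with p functions on hydrogen) in a conductor-like polarizable continuum model of acetonitrile. The blind forecast of 22.0 kcal/mol for the barrier in electronic energy above the complex of the two partners at B3LYP-D3(BJ)/ma-def2-SVP (with p functions on hydrogen) in a conductor-like polarizable continuum model of acetonitrile lies 6.7 kcal/mol over the calculated value.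

Then we turn to S4-C7 and C7-Br5 once more, and at 99% of the stretch of the path in which the bonds change the electronic energy at B3LYP-D3(BJ)/ma-def2-SVP (with p functions on hydrogen) in a conductor-like polarizable continuum model of acetonitrile is 0.9 kcal/mol below the complex of the two partners, with S4-C7 at 2.04 Å (bond order 0.83), C7-Br5 at 3.20 Å (0.03). The point at 99% of that stretch is not the path's end: its energy stands 10.1 kcal/mol above the minimum at the product end of the path. The calculation gives a reaction energy of -11.0 kcal/mol in electronic energy between the minima at the two ends of the path at B3LYP-D3(BJ)/ma-def2-SVP (with p functions on hydrogen) in a conductor-like polarizable continuum model of acetonitrile.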